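Question: when `CS(=O)(=O)N=[N+]=[N-]` adds across the triple bond of `C#CCC(=O)OC`, which of the two possible ring closures has the lower barrier?

Answer: begin with the labelled structures, `CS(=O)(=O)[N:3]=[N+:9]=[N-:4]` and `COC(=O)C[C:2]#[CH:7]`. In the nitrogen chain, the methylsulfonyl group sits on N3 through its sulfur atom, N9 is the central nitrogen, and N4 at the open end carries no group at all. Across the triple bond, C7 carries a hydrogen and C2 carries the side chain, in which one methylene group stands between C2 and the methyl ester group. The two ends of the chain meet two different carbons, so two orientations exist. Both give a five-membered ring of three nitrogens and two carbons, and no atom leaves in either case.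

The substituted carbon at terminal nitrogen path is `CS(=O)(=O)[N:3]=[N+:9]=[N-:4].COC(=O)C[C:2]#[CH:7]>>COC(=O)C[c:2]1[n:4][n:9][n:3](S(C)(=O)=O)[cH:7]1`. Here N3-C7 and N4-C2 form, giving `COC(=O)C[c:2]1[cH:7][n:3](S(C)(=O)=O)[n:9][n:4]1`. In this ring, C7 stands between N3 and C2, and the two groups sit on ring atoms that are not bonded to each other. The substituted carbon at substituted nitrogen path is `CS(=O)(=O)[N:3]=[N+:9]=[N-:4].COC(=O)C[C:2]#[CH:7]>>COC(=O)C[c:2]1[n:3](S(C)(=O)=O)[n:9][n:4][cH:7]1`. Here N3-C2 and N4-C7 form, giving `COC(=O)C[c:2]1[cH:7][n:4][n:9][n:3]1S(C)(=O)=O`. In this ring, N3 and C2 are direct neighbours, each carrying its group. N9 stands between N3 and N4 in both rings.

By bond order is meant the Wiberg bond order in the IAO basis, at B3LYP-D3(BJ)/def2-SVP. Three things are open. How far have the new bonds come at each transition state? Are the two new bonds of a path equally far along? How high is each barrier?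

Take the orientation that joins N3 to C7. The optimised structure has N3-C7 at 2.18 Å and N4-C2 at 2.20 Å at the transition state of the substituted carbon at terminal nitrogen path. In bond order, on average the two forming bonds stand at 22% of their change in bond order.

Now the orientation that joins N3 to C2. Its optimised structure has N3-C2 at 2.25 Å and N4-C7 at 2.10 Å at the transition state of the substituted carbon at substituted nitrogen path. Set side by side, N3-C2 at the transition state of the substituted carbon at substituted nitrogen path, 2.25 Å, is longer than N4-C7, 2.10 Å. In bond order, on average the two forming bonds stand at 22% of their change in bond order at the transition state of the substituted carbon at substituted nitrogen path.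

Now the energies. Energies are given in electronic energy at ωB97M-V/def2-TZVP//B3LYP-D3(BJ)/def2-SVP in the gas phase and a barrier is counted from the separated molecules, unless something else is named. Both orientations start from the same two molecules, and the calculation places their saddle points as follows in one sentence: from the substituted carbon at terminal nitrogen path to the substituted carbon at substituted nitrogen path the barrier in electronic energy above the separated molecules at ωB97M-V/def2-TZVP//B3LYP-D3(BJ)/def2-SVP in the gas phase goes down by 5.7 kcal/mol, from 19.7 kcal/mol to 14.0 kcal/mol. On the question set at the outset, the substituted carbon at substituted nitrogen path is favoured over the substituted carbon at terminal nitrogen path, of the paths computed.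

What then separates the two transition states? Their position along the path comes up for comparison, and the transition state is early in both paths. Next comes the mean progress of the new bonds, where the mean share of their change in bond order that the two forming bonds have made at the transition state of the substituted carbon at terminal nitrogen path, 22%, and that at the transition state of the substituted carbon at substituted nitrogen path, 22%, are about the same. The balance between the two new bonds of each path is the remaining structural question. On the path that joins N3 to C7, N3-C7 and N4-C2 are about equally far along at the transition state of the substituted carbon at terminal nitrogen path. Across the two paths, the synchronicity at the transition state of the substituted carbon at substituted nitrogen path, 0.85, is smaller than that at the transition state of the substituted carbon at terminal nitrogen path, 1.00.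

And the two products, measured against the starting molecules? In the calculation, the reaction energy in electronic energy between the separate, relaxed molecules of the two sides at ωB97M-V/def2-TZVP//B3LYP-D3(BJ)/def2-SVP in the gas phase on the substituted carbon at substituted nitrogen path, -71.0 kcal/mol, is lower than that on the substituted carbon at terminal nitrogen path, -69.0 kcal/mol. A second pair of barriers comes from the method used for the geometries, and the barrier in electronic energy above the separated molecules at B3LYP-D3(BJ)/def2-SVP in the gas phase on the substituted carbon at terminal nitrogen path, 13.8 kcal/mol, is higher than that on the substituted carbon at substituted nitrogen path, 5.5 kcal/mol.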